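The forecaster thought at once of a double migration, and it pictured the acetyl carbon and the formyl carbon swapping places at the two carbons between them. Let us put the drawing on the board so we can all see what it was looking at: `C[C:5](=O)[CH:3](C)[CH:7](N)[CH:1]=O>>C[C:5](=O)[CH:7](N)[CH:3](C)[CH:1]=O`. In the reactant, C5 is bonded to C3 and C1 is bonded to C7. In the product, C5 is bonded to C7 and C1 is bonded to C3. So C7-C5 forms and C3-C1 forms, while C7-C1 breaks and C3-C5 breaks. The reacting atoms make a ring of four at the saddle point.

Now the reasoning toward the barrier. The forecaster reasoned that each migrating carbonyl carbon would have to bind two saturated carbons at once inside a small ring. It argued that there would be no pi system at hand to relay the electrons. The forecaster expected some relief from the amino group on C7 and from the methyl group on C3, and it thought the carbonyl groups could take up electron density while bridging. The forecaster concluded that these helps would trim the cost and that the barrier should remain above that of ordinary polar steps.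

On the look of the transition state, the forecaster reasoned that reactant and product should lie close in energy, since they would differ only in which carbonyl group sits beside the amino carbon. It expected a central transition state for that reason. The forecaster pictured the partial bonds as stretched to like values, and it expected the forming C3-C1 to be somewhat longer than the breaking C7-C1.

Before we write any number on the board, we say where the numbers come from.

The RGD1 data set gives the saddle point and the energies: electronic energies at B3LYP-D3/TZVP in the gas phase, each side as the set optimised it. Ours, on the set's geometries, are the bond orders (Wiberg, IAO basis) and the IAO charges, at B3LYP-D3(BJ)/def2-SVP. The set assigned the saddle point to this reaction with a trained classifier, and it reports no path followed from it at a DFT level.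

We look at the four-membered ring as it stands at the saddle point, where the calculation gives lengths of 1.76 Å for C7-C5 and 1.65 Å for C3-C1 and 1.70 Å for C7-C1 and 1.73 Å for C3-C5 at the transition state. For the two bonds at the formyl carbon, C3-C1 at the transition state, 1.65 Å, is shorter than C7-C1, 1.70 Å. The bond orders tell how much of each bond is there: the bond order of C7-C5 at the transition state, 0.54, is smaller than that of C3-C1, 0.70, and the bond order of C7-C1 at the transition state, 0.61, and that of C3-C5, 0.60, are about the same. On how far the bonds have come: the four forming and breaking bonds have made 51% of their change in bond order on average at the transition state. The calculation also gives a synchronicity of 0.82 at the transition state.

Now the energies. The calculation gives a barrier above the reactant that comes to 79.9 kcal/mol. Between the two sides it gives a -0.9 kcal/mol reaction energy. For the way back it gives an 80.8 kcal/mol reverse barrier above the product.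

We go through the items one by one. On the barrier: the blind forecast of 52.0 kcal/mol for the barrier lies 27.9 kcal/mol under the calculated value. On the position of the saddle point: the blind forecast that the transition state would be central holds: this is a central transition state. On the forming bond at C3: the blind forecast of 2.20 Å for C3-C1 at the transition state is 0.55 Å longer than the calculated value. On the breaking bond at C7: the forecast of 2.10 Å for C7-C1 is 0.40 Å longer than the calculated value.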